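`C[C:2]#[N+:3][O-:9].C/[CH:1]=[CH:5]\Cl>>C[C:2]1=[N:3][O:9][C@H:5](Cl)[C@@H:1]1C`

`C[C:2]#[N+:3][O-:9].CO/[CH:5]=[CH:1]\C>>CO[C@@H:5]1[O:9][N:3]=[C:2](C)[C@@H:1]1C`

As drawn, from left to right, either reaction is a 1,3-dipolar cycloaddition of a nitrile oxide to an alkene.

The chloro member and the methoxy member share one partner, acetonitrile oxide, in which C2 carries a methyl group and a triple bond to N3, and N3, formally positive, is bonded to O9, formally negative. Each alkene has the double bond C1-C5, with a methyl group on C1. Two bonds form in both reactions, C2-C1 and O9-C5, and none breaks. C1-C5 drops to a single bond, and C2-N3, drawn triple in the reactant, is drawn double in the product. The one group that is changed sits on C5: the chloro member has a chlorine atom there, the methoxy member a methoxy group, attached through its oxygen. Either group thus stands directly on an atom that gains a bond. Each product is a neutral five-membered ring of C2, N3, O9, C5 and C1, with methyl groups on C2 and C1 and the changed group on C5.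

The zero of both barriers is the separated molecules; one set of geometries, from the gas phase, serves both media; two barriers that lie 1.0 kcal/mol or less apart count as too close to call; the kind of energy and the level stay the same throughout: electronic energy, at B3LYP-D3(BJ)/def2-SVP. The chloro member comes to a barrier of 12.8 kcal/mol in the gas phase, the methoxy member to one of 7.5 kcal/mol; the methoxy member's is the lower by 5.3 kcal/mol. In a conductor-like polarizable continuum model of toluene one finds a barrier of 13.5 kcal/mol for the chloro member and of 8.7 kcal/mol for the methoxy member; the gap is 4.8 kcal/mol, and the lower barrier is the methoxy member's. The chloro member's barrier moves by +0.7 kcal/mol from the gas phase to the conductor-like model of toluene, the methoxy member's by +1.2 kcal/mol; with its sign, as the methoxy member's barrier less the chloro member's, the gap reads -5.3 kcal/mol and then -4.8 kcal/mol: a move of 0.5 kcal/mol. Over 781 counted pairs, made of 884 reactions of this class, a single barrier moves by a median of 0.9 kcal/mol, the gap of a pair by a median of 0.2 kcal/mol, signs left aside; eight of ten gaps keep within 0.4 kcal/mol; of the 445 pairs whose gap is called in the gas phase, the order is kept in the conductor-like model of toluene by 420, turned round by none and too close to call for 25; this pair is among those counted. As for a further pair of this class, take the gap in the gas phase as the estimate of the gap in the conductor-like model of toluene, usually to within 0.4 kcal/mol; a single barrier is another matter: its median move, 0.9 kcal/mol, is at least twice the gap's, 0.2 kcal/mol; how true the continuum model is lies outside these numbers. Worked on this pair: a move of 0.5 kcal/mol, beyond the 0.4 kcal/mol that eight of ten keep; the methoxy member has the lower barrier in the gas phase and in the conductor-like model of toluene alike: the order holds.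

How often such an estimate holds was counted on some computed cases of the class; for further cases it may hold less often.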